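Student: Where along the path does this allyl vinyl ether cross its saddle point, and which of the two bonds moves when?

Start with what the drawing shows. The reactant is `C/[CH:3]=[CH:9]/[CH2:4][O:6]/[CH:8]=[CH:2]\C1CCCC1`. An oxygen, O6, links a methylene carbon, C4, to a vinyl carbon, C8. C8 is doubly bonded to C2, and C2 carries a cyclopentyl ring. On the other side, C4 is attached to C9, and C9 is doubly bonded to C3, which bears a methyl group. The product is `C[C@@H:3]([CH:9]=[CH2:4])[C@@H:2](C1CCCC1)[CH:8]=[O:6]`, an aldehyde with a vinyl group. Comparing the two drawings, C2-C3 forms and O6-C4 breaks. C8-O6 rises to a double bond, as does C4-C9. C2-C8 drops to a single bond, and so does C9-C3. At the transition state the reacting atoms make a ring of six atoms, in the boat shape.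

What would one expect from the structures alone? A forecaster who saw no numbers reasoned that the oxygen makes the shift polar. It thought that the carbonyl group taking shape would stabilise the oxygen-bearing fragment, so the carbon-oxygen cleavage should run ahead of the carbon-carbon closure. The forecaster argued that the alkyl groups on the two termini would push the same way. It still expected a single event, with one saddle point and no intermediate. The forecaster judged that the aldehyde should be the more stable side, and it guessed a central saddle point. For the height, the forecaster reasoned that substituents on both bonding termini and the boat arrangement would each add to the cost.

Now walk the path itself. Two conventions come in beforehand: bond orders are Wiberg bond orders in the IAO basis, and what follows is electronic energy at B3LYP-D3(BJ)/def2-SVP in the gas phase wherever nothing else is named, with each barrier counted from the minimum at the reactant end of the path.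

Look at the two sigma bonds on the way up to the saddle point. 27% into the stretch of the path in which the bonds change, the electronic energy at B3LYP-D3(BJ)/def2-SVP in the gas phase stands at 27.7 kcal/mol above the minimum at the reactant end of the path; C2-C3 is 2.64 Å long (bond order 0.13), O6-C4 is 1.89 Å long (0.52). Keep those two pairs of values in mind.

As for the position you asked about, the transition state lies at 40% of the stretch of the path in which the bonds change. The blind forecast that the transition state would be central holds: judged by how far the bond changes have come, the transition state is central.

The climb to that point comes out as a barrier of 29.5 kcal/mol in electronic energy above the minimum at the reactant end of the path at B3LYP-D3(BJ)/def2-SVP in the gas phase. On the same geometries, a second functional yields a barrier of 36.3 kcal/mol in electronic energy above the minimum at the reactant end of the path at ωB97M-V/def2-TZVP//B3LYP-D3(BJ)/def2-SVP in the gas phase. Regarding the height, the blind forecast of 32.0 kcal/mol for the barrier in electronic energy above the minimum at the reactant end of the path at B3LYP-D3(BJ)/def2-SVP in the gas phase was 2.5 kcal/mol too high.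

Next, go beyond the saddle point and look again at the same two distances and at the energy. 74% into the stretch of the path in which the bonds change, the electronic energy at B3LYP-D3(BJ)/def2-SVP in the gas phase stands at 19.8 kcal/mol above the minimum at the reactant end of the path; C2-C3 is 2.10 Å long (bond order 0.63), O6-C4 is 2.42 Å long (0.06). Set this beside the point before and read off for yourself what each bond has done.

Your second question was about the sequence. O6-C4 reaches half of its change at 30% of the stretch of the path in which the bonds change, whereas C2-C3 reaches half of its change at 60% of that stretch. On the sequence: the blind forecast that O6-C4 would change before C2-C3 along the path holds: along the path O6-C4 changes before C2-C3.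

What remains is the number of stages. The forecast that the path would run in one stage holds: the path runs in one stage.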